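I am looking at `CC(=O)[C:7]#[N+:5][N-:2]C.C[C:6]#[C:1]Br>>CC(=O)[c:7]1[n:5][n:2](C)[c:1](Br)[c:6]1C`: which atoms change their bonds here, and what does its barrier come to?

At the saddle point the reacting atoms form a ring of five atoms, C7, N5, N2, C1 and C6, and every bond that changes lies in that ring. As drawn, from left to right, this step is a 1,3-dipolar cycloaddition of a nitrile imine to an alkyne.

Take the two molecules one at a time. The nitrile imine is `C[N-:2][N+:5]#[C:7]C(C)=O`. Its reacting chain runs from C7 through N5 to N2. C7 is joined to N5 by a drawn triple bond, and it carries an acetyl group, whose carbonyl carbon is bonded directly to C7. N5 bears the formal positive charge and has no group of its own. N2 bears the formal negative charge and a methyl group, and a drawn single bond joins it to N5. The two ends of the chain are therefore C7 and N2.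

The alkyne is `C[C:6]#[C:1]Br`. Its triple bond joins C6 and C1. C6 carries a methyl group and C1 carries the bromine.

Two new bonds join the molecules. C7-C6 forms between the acetyl-bearing end of the chain and the methyl-bearing alkyne carbon. N2-C1 forms between the methyl-bearing nitrogen and the bromine-bearing alkyne carbon. C7-N5 and C6-C1, each drawn as a triple bond in its reactant, stand as ring bonds in the product.

New in `CC(=O)[c:7]1[n:5][n:2](C)[c:1](Br)[c:6]1C` is the ring that C7-C6 and N2-C1 close. N5 bears no group, while C7 holds the acetyl group, N2 and C6 each hold a methyl group, and C1 holds the bromine.

Counted from the separated molecules; in this class two molecules meet at the saddle point; all at B3LYP-D3(BJ)/def2-SVP in the gas phase, the geometries and harmonic frequencies too. Added here is the change in zero-point energy, the energy that a molecule's vibrations keep even at absolute zero. 5.5 kcal/mol in electronic energy, 6.4 kcal/mol with zero-point energy: a correction of +0.9 kcal/mol. In the 108 reactions counted for this class the median correction is +0.8 kcal/mol, four in five from +0.5 kcal/mol to +1.1 kcal/mol. A margin of 0.3 kcal/mol around the electronic barrier plus 0.8 kcal/mol took in at least four in five of these reactions: keep it for a further reaction. Here: 5.5 kcal/mol plus 0.8 kcal/mol makes 6.3 kcal/mol, against 6.4 kcal/mol computed: 0.1 kcal/mol apart, inside the margin.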